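Look at what sits around the reacting atoms in `[CH:2]#[C:4][C@H:8]([O:6][S:1]C)c1cccnc1`. S1 carries a methyl group and is joined by a single bond to O6. O6 in turn sits on C8, a carbon that also bears one hydrogen, a pyridyl ring and the alkyne carbon C4. C4 is triple-bonded to C2, the open end of the alkyne, which holds one hydrogen. So the atoms S1, O6, C8, C4 and C2 make up a chain with sulfur at one end and the alkyne terminus at the other.

The drawing of `C[S@@:1](=[O:6])[CH:2]=[C:4]=[CH:8]c1cccnc1` shows what becomes of that chain. S1 now holds the methyl group, O6 and C2. C8 keeps its hydrogen and its pyridyl ring but is no longer joined to O6. Reading one drawing against the other, the new bond C2-S1 forms and C8-O6 breaks. C4-C8 rises to a double bond, O6-S1 rises to a double bond, and C2-C4 goes from a triple to a double bond. As drawn, from left to right, this step is a [2,3]-sigmatropic rearrangement of a propargylic sulfenate to an allenyl sulfoxide. At the transition state the reacting atoms S1, O6, C8, C4 and C2 form a ring of five atoms.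

What should one look for from these structures alone? The forecaster reasoned that this kind of shift should be easy. It reasoned that forming the allene and the sulfoxide should add driving force. The forecaster thought that the pyridyl ring should take up whatever builds at C8 as the carbon-oxygen bond stretches. The forecaster concluded that a single figure for the barrier could be named from this. The forecaster pictured the electrons running around a closed loop. It reasoned that C2-S1 and C8-O6 should therefore advance in step. The forecaster thought that the cyclic and fairly synchronous change would place the transition state centrally. The forecaster pictured a single cyclic transition state with no intermediate or hidden plateau, and it expected a path in one stage.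

Now to the calculation. Energies are given in electronic energy at B3LYP-D3(BJ)/def2-SVP in the gas phase, unless something else is named, and a barrier is counted from the minimum at the reactant end of the path. Further, by bond order is meant the Wiberg bond order in the IAO basis, by charge the IAO charge.

Along the path, the two bonds to keep an eye on are C2-S1 and C8-O6: how long each one is, and what bond order it has. Take a point on the climb and read those two bonds there. 24% into the stretch of the path in which the bonds change, the electronic energy at B3LYP-D3(BJ)/def2-SVP in the gas phase stands at 16.6 kcal/mol above the minimum at the reactant end of the path; C2-S1 is 2.69 Å long (bond order 0.15), C8-O6 is 1.76 Å long (0.61).

The next thing to look for is the top of the climb. Where does the transition state lie? The transition state lies at 35% of the stretch of the path in which the bonds change. And what do the same two bonds look like at that spot? 35% into the stretch of the path in which the bonds change, the electronic energy at B3LYP-D3(BJ)/def2-SVP in the gas phase stands at 17.9 kcal/mol above the minimum at the reactant end of the path; C2-S1 is 2.57 Å long (bond order 0.25), C8-O6 is 1.95 Å long (0.43).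

How high is that top? The climb comes out as a barrier of 17.9 kcal/mol in electronic energy above the minimum at the reactant end of the path at B3LYP-D3(BJ)/def2-SVP in the gas phase. Beside it stands a barrier of 22.0 kcal/mol in electronic energy above the minimum at the reactant end of the path at ωB97M-V/def2-TZVP//B3LYP-D3(BJ)/def2-SVP in the gas phase. Concerning the height, the blind forecast of 18.0 kcal/mol for the barrier in electronic energy above the minimum at the reactant end of the path at B3LYP-D3(BJ)/def2-SVP in the gas phase was 0.1 kcal/mol too high, which counts as a hit.

The place of the top on the path comes next. The blind forecast that the transition state would be central holds: judged by how far the bond changes have come, the transition state is central.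

Do the two bonds change together or one after the other? At the transition state, C8-O6 is further along than C2-S1. Over the whole stretch, C8-O6 is half changed at 33% of the stretch of the path in which the bonds change, and C2-S1 is half changed at 50% of that stretch. The blind forecast that the two bonds would change together along the path has the numbers leaning against it: they put C8-O6 ahead, though not by enough on every measure for a firm call.

As for the overall course of the path, the forecast that the path would run in one stage holds: the path runs in one stage.

Past the top, the same two bonds deserve a second look, at the last point of the stretch. 99% into the stretch of the path in which the bonds change, the electronic energy at B3LYP-D3(BJ)/def2-SVP in the gas phase stands at 5.5 kcal/mol above the minimum at the reactant end of the path; C2-S1 is 1.89 Å long (bond order 0.75), C8-O6 is 2.76 Å long (0.04). The point at 99% of that stretch is not the path's end: its energy stands 5.0 kcal/mol above the minimum at the product end of the path. The calculation gives a reaction energy of 0.5 kcal/mol in electronic energy between the minima at the two ends of the path at B3LYP-D3(BJ)/def2-SVP in the gas phase. A basis as small as def2-SVP describes oxidised sulfur poorly. On the same geometries the more reliable ωB97M-V/def2-TZVP gives this step a reaction energy of -6.3 kcal/mol. In electronic energy the step is therefore downhill, not uphill.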